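`O=[c:7]1[o:5][c:1](-c2ccc(-c3ccncc3)cc2)[n:6][s:2]1`

Which bonds change in this step, how high is its barrier in two kinds of calculation, and what does that give for a next step of its class? As drawn, C1 bears a benzene ring, and the para position of that benzene ring bears a pyridine ring, joined through the carbon opposite the pyridine nitrogen. C1 has O5 and N6 as its neighbours in the heterocycle. C7 bears a carbonyl oxygen and has O5 and S2 as its ring neighbours. S2 stands between C7 and N6. The heterocycle has five ring atoms: one sulfur, one nitrogen, one oxygen and two carbons. The whole reaction is `O=[c:7]1[o:5][c:1](-c2ccc(-c3ccncc3)cc2)[n:6][s:2]1>>O=[C:7]=[O:5].c1cc(-c2ccc([C:1]#[N+:6][S-:2])cc2)ccn1`. As drawn, from left to right, this step is a loss of carbon dioxide from a 1,3,4-oxathiazol-2-one to a nitrile sulfide.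

The benzene and pyridine rings hold no bond that changes, and no hydrogen atom changes place. As drawn, no bond forms between atoms that were apart in the reactant. Two ring bonds break in the same step: C1-O5 and S2-C7. Cutting these two bonds leaves two fragments. One consists of C7, O5 and the carbonyl oxygen, and the other consists of C1, N6 and S2 with the aryl group on C1. In the first fragment, C7-O5 rises to a double bond, and C7 now bears two double bonds to oxygen in carbon dioxide. In the second fragment, C1-N6 is a triple bond, and C1 now bears N6 and the aryl group. N6 carries a formal positive charge, and S2, now bonded to N6 alone, carries a formal negative charge.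

Counted from the reactant at its lowest located minimum: electronic energies, gas phase, geometries from B3LYP-D3(BJ)/def2-SVP throughout. This step's barrier reads 34.0 kcal/mol at B3LYP-D3(BJ)/def2-SVP and 41.9 kcal/mol at ωB97M-V/def2-TZVP, a move by +7.9 kcal/mol. Its class, 97 steps computed alike, has a median of +7.5 kcal/mol for that change, with eight of ten from +6.5 kcal/mol to +8.0 kcal/mol: this step lies inside that span. What to allow for on a next step of this class computed alike: 1.0 kcal/mol around the barrier at B3LYP-D3(BJ)/def2-SVP with the class's median added, as in eight of ten or more of these steps. This step's own sum, 41.5 kcal/mol, misses its barrier at ωB97M-V/def2-TZVP by 0.4 kcal/mol: within the allowance.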